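`CO[CH2:5]/[CH:7]=[CH:1]\[CH:4]=[CH2:9]`

A methoxy group sits on C5 of the reactant, and C5 is the saturated end of an open chain of five carbons, running C5, C7, C1, C4, C9: `CO[CH2:5]/[CH:7]=[CH:1]\[CH:4]=[CH2:9]>>CO/[CH:5]=[CH:7]/[CH:1]=[CH:4]\[CH3:9]`. The step drawn here, read from left to right, is a [1,5]-sigmatropic hydrogen shift. Beside the oxygen, C5 carries two hydrogens, one of them the named H5, and its remaining bond goes to C7. C7 and C1 share a double bond drawn cis, with C5 and C4 on the same side of it. C1-C4 is the single bond between the two double bonds of the diene. C4 and C9 share the second double bond, and C9 is a bare methylene end with two hydrogens and no substituent. C7, C1 and C4 each carry one hydrogen. The drawn molecule has no ring and no formal charge, and the methoxy oxygen on C5 is the one atom on the chain that is not carbon or hydrogen. H5 changes ends: the H5-C5 bond breaks and the H5-C9 bond forms. Every link of the chain between those ends changes as well. C5-C7 rises to a double bond, C7-C1 drops to a single bond, C1-C4 rises to a double bond, and C4-C9 drops to a single bond. In the product, an enol ether, C9 bears three hydrogens, the former H5 among them, as a methyl group, and C5 bears the methoxy group and one hydrogen. The new double bond C5-C7 is drawn trans, with the oxygen and C1 on opposite sides. The new double bond C1-C4 is drawn cis, with C7 and C9 on the same side. Barriers from the reactant at its lowest located minimum, in electronic energy, in the gas phase, on geometries optimised at B3LYP-D3(BJ)/def2-SVP. Between M06-2X/def2-TZVP and ωB97M-V/def2-TZVP this step's barrier moves by +0.2 kcal/mol: from 35.4 kcal/mol to 35.6 kcal/mol. For that change the class's median is +0.2 kcal/mol over 502 steps computed alike; eight of ten lie between -0.4 kcal/mol and +1.0 kcal/mol; this step lies inside that span. A small median move, +0.2 kcal/mol: on a next step of this class computed alike allow for 0.8 kcal/mol around the barrier at M06-2X/def2-TZVP with the median added: so near the sum came to the barrier at ωB97M-V/def2-TZVP in eight of ten or more of these steps. On this step itself 35.4 kcal/mol with the median added gives 35.6 kcal/mol, 0.0 kcal/mol from the 35.6 kcal/mol at ωB97M-V/def2-TZVP: within that allowance.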